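The bonds to be made and broken are read off the labelled atoms of the reaction as drawn: `CC(C)(C)/[CH:4]=[C:2](\F)[C:7](=[OH+])[CH:6]=[CH2:9]>>CC(C)(C)[C@H:4]1[CH2:9][CH+:6][C:7](O)=[C:2]1F`. The step drawn here, read from left to right, is a Nazarov cyclisation. The reactant is an open-chain cation, and its formal positive charge stands on the oxygen of a protonated carbonyl group at C7. C7 carries that oxygen, which bears one hydrogen, and is joined to two alkenyl arms, one through C2 and one through C6. The arm through C6 is a vinyl group: C6 bears one hydrogen and is doubly bonded to the methylene end C9. The arm through C2 is substituted at both of its carbons: C2 bears fluorine and is doubly bonded to C4, and C4 bears one hydrogen and a tert-butyl group. Across C2-C4 the tert-butyl group is drawn on the same side as fluorine and on the opposite side from C7. The two ends of the chain, C9 and C4, share no bond in the reactant. One bond forms, C9-C4, and it joins these two ends. C9-C6 drops to a single bond, and C2-C4 drops to a single bond. The product holds a new five-membered carbon ring made of C2, C4, C9, C6 and C7. C4 is now a saturated stereocentre with its hydrogen and the tert-butyl group, the formal positive charge stands on C6, and the oxygen on C7 is a neutral hydroxyl group. The one double bond of the ring runs between the carbon with the hydroxyl group and the carbon with fluorine. Gas phase, electronic energies, barriers from the reactant at its lowest located minimum; the geometries come from B3LYP-D3(BJ)/def2-SVP. 20.8 kcal/mol at M06-2X/def2-TZVP, 20.0 kcal/mol at ωB97M-V/def2-TZVP: this step's barrier moves by -0.8 kcal/mol between the two. Over 73 steps of the class, computed alike, that change has a median of -0.7 kcal/mol; its middle eight tenths run from -1.6 kcal/mol to -0.3 kcal/mol: this step lies inside that span. A next step of this class computed alike: its barrier at M06-2X/def2-TZVP plus the class's median, give or take 0.9 kcal/mol, is what to expect at ωB97M-V/def2-TZVP: it held in eight of ten or more of these steps. On this step itself 20.8 kcal/mol with the median added gives 20.1 kcal/mol, 0.1 kcal/mol from the 20.0 kcal/mol at ωB97M-V/def2-TZVP: within that allowance; with nothing added the two barriers lie 0.8 kcal/mol apart; this step is itself among the 73 steps counted.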